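`CC(=O)[C:4]#[N+:9][O-:3].CC[C:2](C)=[S:5]`

What becomes of C4-S5, O3-C2, S5-C2 and C4-N9 in `CC(=O)[C:4]#[N+:9][O-:3].CC[C:2](C)=[S:5]>>CC[C@:2]1(C)[O:3][N:9]=[C:4](C(C)=O)[S:5]1`?

As drawn, from left to right, this step is a 1,3-dipolar cycloaddition of a nitrile oxide to a thiocarbonyl group.

What stands on the left? One molecule is a nitrile oxide. A triple bond joins C4 to N9, and N9 is bonded to O3; the drawing puts a formal positive charge on N9 and a formal negative charge on O3. The other molecule is a thioketone, with a double bond between C2 and S5.

What stands on the right? A single molecule, built on a five-membered ring of the atoms C2, O3, N9, C4 and S5, and carrying no formal charges.

Which bonds are new? Two bonds form. C4-S5 joins the carbon of the nitrile oxide to the sulfur of the thioketone, and O3-C2 joins the oxygen of the nitrile oxide to the carbon of the thiocarbonyl group.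

Which bonds are gone? No pair of atoms bonded on the left is parted on the right. S5-C2 drops to a single bond. C4-N9 is drawn triple on the left and double on the right.

What sits at the reacting atoms? C4 carries an acetyl group on both sides. C2 carries a methyl and an ethyl group; on the right, with O3 and S5 attached as well, it has four different substituents, and the drawing gives it one definite configuration.

The two reaction energies told here are taken between the separate, relaxed molecules of the two sides, as the product side's energy less the reactant side's; the class is one in which two molecules become one; the level is B3LYP-D3(BJ)/def2-SVP in the gas phase, for geometries and harmonic frequencies too; 298.15 K, every species an ideal gas at 1 atm.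

A correction of +16.7 kcal/mol leads from this step's reaction energy of -45.1 kcal/mol in electronic energy to -28.4 kcal/mol in free energy.

Two molecules end as one, so free motion has turned into vibration: the entropy term alone comes to +15.0 kcal/mol; the remaining +1.7 kcal/mol of the correction comes from zero-point energy and thermal enthalpy.

Leaving the class aside and counting all 22,021 computed steps in which two molecules become one, none larger than 28 non-hydrogen atoms, +18.1 kcal/mol is the median correction, and from +16.1 kcal/mol to +19.7 kcal/mol lie four in five; so a step of no known class is estimated by its electronic reaction energy plus 18.1 kcal/mol, with 2.0 kcal/mol as the margin. That count is mostly of cycloadditions, though, and a whole class of any kind can lie outside its margin, often at about 15 kcal/mol.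

+16.5 kcal/mol is the median correction of 71 counted steps of this one class; four in five of them lie from +15.3 kcal/mol to +18.0 kcal/mol; this step's own correction lies inside that range.

On a further step of the class the estimate of the reaction energy in free energy is its electronic reaction energy plus 16.5 kcal/mol, give or take 1.5 kcal/mol, that range's farthest reach from its median; the two margins come from how far the corrections scatter; the error of the level itself is in neither.

For this step the count of molecules alone leads to -27.0 kcal/mol, the calculation to -28.4 kcal/mol: a gap of 1.4 kcal/mol, inside the count's margin of 2.0 kcal/mol.

The class's rule, worked likewise: -45.1 kcal/mol plus 16.5 kcal/mol gives -28.6 kcal/mol, 0.2 kcal/mol from the computed -28.4 kcal/mol, inside the class's margin of 1.5 kcal/mol; here the class's rule comes nearer.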